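The forecaster could see the two structures, the bonds that change and what was being asked; it could see no number from the calculation. You stand in the same place now. Look at the reaction as drawn: `C/[CH:4]=[CH:9]/[CH:1]=[CH2:7].C/[N:5]=[CH:6]/c1ccncc1>>C[C@@H:4]1[CH:9]=[CH:1][CH2:7][C@@H:6](c2ccncc2)[N:5]1C`.

As drawn, from left to right, this step is a hetero-Diels-Alder reaction of a diene with a heterodienophile.

Partner A is `[CH2:7]=[CH:1]/[CH:9]=[CH:4]/C`, which bears C1, C4, C7 and C9, and partner B is `C/[N:5]=[CH:6]/c1ccncc1`, which bears N5 and C6.

What can you read off the drawing? C7 is the methylene end of partner A, and C4 at the other end carries a methyl group. C6 carries the pyridyl group, and N5 carries the second methyl group. Two bonds form, C7-C6 and C4-N5, and a ring of six atoms closes. C1-C9 rises to a double bond, whereas C7-C1, C9-C4 and C6-N5 each drop to a single bond.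

How high should the climb be? The forecaster reasoned that the carbon-nitrogen double bond would be a reluctant partner for a simple alkyl diene. It expected the pyridyl group on C6 to supply the only activation. The forecaster reasoned that the lack of an acid or a metal would leave the double bond unpolarized, which is mistaken: an imine is already polarized towards nitrogen, and an acid or a metal would only polarize it further. The forecaster also expected a free-energy penalty from two molecules joining into one. The forecaster judged that these points would set the barrier.

And the two forming bonds? The forecaster expected C7-C6 to be the shorter of the pair, since C6 should be the electrophilic end and C7 the nucleophilic end. The forecaster expected C4-N5 to be the longer one. What about the look of the transition state? The forecaster judged that the barrier and a moderate degree of bond formation would place it centrally between reactants and product.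

Now to the calculation, with one convention for all the energies: unless something else is named, barriers are counted from the separated molecules and given in free energy (harmonic, 1 M), in the gas phase, at ωB97M-V/def2-TZVP//B3LYP-D3(BJ)/def2-SVP. The calculation gives a barrier of 34.8 kcal/mol in free energy (harmonic, 1 M) above the separated molecules at ωB97M-V/def2-TZVP//B3LYP-D3(BJ)/def2-SVP in the gas phase. The blind forecast of 33.0 kcal/mol for the barrier in free energy (harmonic, 1 M) above the separated molecules at ωB97M-V/def2-TZVP//B3LYP-D3(BJ)/def2-SVP in the gas phase was 1.8 kcal/mol too low, which counts as a hit. And the step as a whole? It carries a -12.4 kcal/mol reaction energy in free energy (harmonic, 1 M) between the separate, relaxed molecules of the two sides at ωB97M-V/def2-TZVP//B3LYP-D3(BJ)/def2-SVP in the gas phase. Which pairing of frontier orbitals lies closer? The gap from the HOMO of partner A to the LUMO of partner B at B3LYP-D3(BJ)/def2-SVP, 4.4 eV, is smaller than the gap from the HOMO of partner B to the LUMO of partner A at B3LYP-D3(BJ)/def2-SVP, 6.2 eV.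

Turn now to the geometry of the saddle point. The optimised structure has C7-C6 measuring 2.61 Å at the transition state, and the forecast of 2.12 Å for C7-C6 was 0.49 Å too short. The other forming bond shows C4-N5 measuring 1.85 Å. The forecast of 2.35 Å for C4-N5 was 0.50 Å too long. These two bonds finish as C7-C6 measuring 1.54 Å at the product end of the path and C4-N5 measuring 1.47 Å.

Bond orders come next, and by bond order is meant the Wiberg bond order in the IAO basis, by charge the IAO charge, at B3LYP-D3(BJ)/def2-SVP. The forming bonds stand at C7-C6 with a bond order of 0.22 at the transition state and C4-N5 with a bond order of 0.53. In terms of progress, C7-C6 has covered 21% of the way to its product bond order, and C4-N5 has covered 54% of the way to its product bond order. Inside the ring in the making, you find C1-C9 with a bond order of 1.36, C7-C1 with a bond order of 1.60 and C9-C4 with a bond order of 1.31. The bond between the two atoms of partner B stands as C6-N5 with a bond order of 1.51. How is the charge shared out between the partners? The calculation assigns a net charge of 0.02 e on partner A at the transition state and a net charge of -0.02 e on partner B at the transition state.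

What of the timing? At the transition state, C4-N5 is further along than C7-C6, with a synchronicity of 0.57 at the transition state. The path has a single stage. The two forming bonds have made 38% of their change in bond order on average at the transition state. The blind forecast that the transition state would be central does not hold: this is an early transition state.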